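`[H]/N=[CH:2]/[C:9](C)(O)[CH:5]=[CH2:1]`

C9, the carbon at the centre of the reactant, bears a methyl group and a hydroxyl group, and its two remaining bonds run to C2, the carbon of an imine, and to C5, the inner carbon of a vinyl group whose methylene end is C1. The step as drawn is `[H]/N=[CH:2]/[C:9](C)(O)[CH:5]=[CH2:1]>>[H]/N=[CH:2]/[CH2:1]/[CH:5]=[C:9](\C)O`. By its class are meant the steps of two public data sets, computed anew, that share its pattern of bonds formed, broken and changed in order between the same elements. The reactant is a tertiary alcohol that carries an imine and an alkene on one carbon, and C9 has no hydrogen of its own. C2 bears one hydrogen and a double bond to a nitrogen, which bears one hydrogen as well. C5 bears one hydrogen and C1 two, and these two atoms share the one carbon-carbon double bond of the molecule. The atoms C9, C5 and C1 form a three-carbon chain, and the imine carbon stands on the C9 end of it. In the step that carbon passes to the C1 end: the C9-C2 bond breaks and the new C1-C2 bond forms. Along the chain, C1-C5 drops to a single bond and C9-C5 rises to a double bond. At the saddle point the reacting atoms C1, C2, C5 and C9 form a ring of four atoms. The product is an enol: C9 now bears its methyl and hydroxyl groups beside the double bond to C5, and C1, a methylene carbon, links that double bond to C2. Every hydrogen atom stays on the atom that bore it in the reactant. On geometries from B3LYP-D3(BJ)/def2-SVP throughout: electronic energies in the gas phase, with barriers from the minimum at the reactant end of the path. 66.7 kcal/mol at M06-2X/def2-TZVP, 69.7 kcal/mol at ωB97M-V/def2-TZVP: this step's barrier moves by +3.0 kcal/mol between the two. Among the 808 steps of its class computed alike the median move is +0.4 kcal/mol; between -1.1 kcal/mol and +2.2 kcal/mol lie eight of ten: this step lies over the upper end of that span. The class's median move, +0.4 kcal/mol, is small: what counts on a next step of this class computed alike is the allowance: the barrier at M06-2X/def2-TZVP with the median added came within 1.8 kcal/mol of the barrier at ωB97M-V/def2-TZVP in eight of ten or more of these steps. For this step the sum did not come within the allowance: 67.1 kcal/mol, 2.6 kcal/mol from its barrier at ωB97M-V/def2-TZVP; taken as it is, the barrier at M06-2X/def2-TZVP misses that at ωB97M-V/def2-TZVP by 3.0 kcal/mol; this step is itself among the 808 steps counted.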